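`C[Si](C)(C)/[CH:5]=[CH:2]\C.C[C:8](=[O:10])[O:4][OH:9]`

I look at the groups before anything else. C5 carries the trimethylsilyl group. C2 carries a methyl group. A double bond joins these two carbons. In the other molecule, O9 carries H9 and is bonded to O4. O4 sits on C8, and C8 also bears O10 and a methyl group.

Here is the step as drawn: `C[Si](C)(C)/[CH:5]=[CH:2]\C.C[C:8](=[O:10])[O:4][OH:9]>>C[Si](C)(C)[C@H:5]1[C@@H:2](C)[O:9]1.C[C:8]([OH:10])=[O:4]`.

I read the changes off the drawing. C2-O9 forms and C5-O9 forms, so O9 ends up bridging the two carbons. O9-O4 breaks. O9-H9 breaks and H9-O10 forms. C2-C5 drops to a single bond. C8-O10 drops to a single bond, and O4-C8 rises to a double bond.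

The step drawn here, read from left to right, is an epoxidation of an alkene by a peracid (the Prilezhaev reaction).

This step has one saddle point, but what number do I quote for it? How does that number move with the kind of energy? How does it move with the level and the medium?

I fix my ground now: the setting, unless another is named: electronic energy, ωB97M-V/def2-TZVP//B3LYP-D3(BJ)/def2-SVP, the gas phase, with a barrier measured from the separated molecules. On that ground, the calculation finds a 21.8 kcal/mol barrier in electronic energy above the separated molecules at ωB97M-V/def2-TZVP//B3LYP-D3(BJ)/def2-SVP in the gas phase.

Now I go through the kinds of energy, one at a time. Zero-point energy comes in, and I have a 22.0 kcal/mol barrier in electronic energy with zero-point energy above the separated molecules at ωB97M-V/def2-TZVP//B3LYP-D3(BJ)/def2-SVP in the gas phase. Enthalpy is next, with a 21.8 kcal/mol barrier in enthalpy above the separated molecules at ωB97M-V/def2-TZVP//B3LYP-D3(BJ)/def2-SVP in the gas phase.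

Then I turn to free energy, and I arrive at a 33.8 kcal/mol barrier in free energy (harmonic, 1 atm) above the separated molecules at ωB97M-V/def2-TZVP//B3LYP-D3(BJ)/def2-SVP in the gas phase. On the geometry's own level, going from electronic energy to free energy (harmonic, 1 atm) at B3LYP-D3(BJ)/def2-SVP in the gas phase raises the barrier, counted from the separated molecules, by 12.0 kcal/mol.

The low modes come next. The treatment after Grimme gives each vibration an entropy between that of a harmonic oscillator and that of a free rotor, nearer the rotor the softer the vibration, while zero-point energy and enthalpy stay harmonic. With it I arrive at a 35.0 kcal/mol barrier in free energy (low modes after Grimme, 1 atm) above the separated molecules at ωB97M-V/def2-TZVP//B3LYP-D3(BJ)/def2-SVP in the gas phase.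

I change the standard state now, and I take the harmonic treatment again. That gives me a 31.9 kcal/mol barrier in free energy (harmonic, 1 M) above the separated molecules at ωB97M-V/def2-TZVP//B3LYP-D3(BJ)/def2-SVP in the gas phase. With the low modes after Grimme I have a 33.1 kcal/mol barrier in free energy (low modes after Grimme, 1 M) above the separated molecules at ωB97M-V/def2-TZVP//B3LYP-D3(BJ)/def2-SVP in the gas phase.

I go back to electronic energy, keep the geometries and change the level. Level after level on the same structures (the saddle point and the minima on both sides, from B3LYP-D3(BJ)/def2-SVP), the barrier in electronic energy above the separated molecules in the gas phase reads 8.6 kcal/mol at B3LYP-D3(BJ)/def2-SVP, 18.7 kcal/mol at ωB97X-D/6-311+G(d,p), 21.7 kcal/mol at ωB97X-D/def2-TZVP and 21.8 kcal/mol at ωB97M-V/def2-TZVP. I compare two of these with the geometry's own level. Going from B3LYP-D3(BJ)/def2-SVP to ωB97X-D/6-311+G(d,p)//B3LYP-D3(BJ)/def2-SVP, in electronic energy in the gas phase, raises the barrier, counted from the separated molecules, by 10.1 kcal/mol. Likewise, going from B3LYP-D3(BJ)/def2-SVP to ωB97X-D/def2-TZVP//B3LYP-D3(BJ)/def2-SVP, in electronic energy in the gas phase, raises the barrier, counted from the separated molecules, by 13.1 kcal/mol.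

The medium is my last change. At B3LYP-D3(BJ)/def2-SVP, in electronic energy, the SMD (solvation model based on density) continuum model of acetonitrile in place of the gas phase moves the barrier, counted from the separated molecules, by 0.1 kcal/mol: the two values count as about the same. I try a second continuum model: at B3LYP-D3(BJ)/def2-SVP, in electronic energy, a conductor-like polarizable continuum model of toluene in place of the gas phase moves the barrier, counted from the separated molecules, by 0.4 kcal/mol: the two values count as about the same. I try a third: at B3LYP-D3(BJ)/def2-SVP, in electronic energy, the SMD (solvation model based on density) continuum model of toluene in place of the gas phase moves the barrier, counted from the separated molecules, by 0.5 kcal/mol: the two values count as about the same.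

Where does the step lead? The path ends with a -53.3 kcal/mol reaction energy in electronic energy between the minima at the two ends of the path at B3LYP-D3(BJ)/def2-SVP in the gas phase. The path shows a -53.2 kcal/mol reaction energy in electronic energy between the minima at the two ends of the path at ωB97M-V/def2-TZVP//B3LYP-D3(BJ)/def2-SVP in the gas phase.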